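What do the drawn structures show before any energy is asked for? In `COC(=O)[C:4](C#N)=[N+:8]=[N-:2]` the carbon C4 carries a methyl ester group and a cyano group, and it is joined to N8, which bears a formal positive charge; the terminal N2 bears the negative one. In `O=[N+]([O-])[CH:5]=[CH2:7]` a nitro group sits on C5, while C7 is a plain methylene end. The product `COC(=O)[C@@:4]1(C#N)[N:8]=[N:2][CH2:7][C@@H:5]1[N+](=O)[O-]` has a five-membered ring as drawn. Two new bonds are needed for it: C4-C5 forms and N2-C7 forms. C4-N8 drops to a single bond, and C5-C7 drops to a single bond as well. The carbon with the ester and cyano groups thus ends up next to the carbon with the nitro group. At the saddle point the reacting atoms form a ring of five atoms, with the ester carbonyl group s-cis to the reacting double bond beside it.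

How high is the barrier, and how does the number depend on the level that is asked? A convention has to be fixed before that: energies are given in electronic energy at B3LYP-D3(BJ)/def2-SVP in the gas phase, unless something else is named, and a barrier is counted from the separated molecules. The saddle point and the minima on both sides were optimised at B3LYP-D3(BJ)/def2-SVP, and every other level is a single point on those geometries. For the climb the geometry's own level yields a barrier in electronic energy above the separated molecules at B3LYP-D3(BJ)/def2-SVP in the gas phase that comes to 15.8 kcal/mol. Beside it stands a -20.0 kcal/mol reaction energy in electronic energy between the separate, relaxed molecules of the two sides at B3LYP-D3(BJ)/def2-SVP in the gas phase.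

What remains if the dispersion term is taken out? The answer is a barrier in electronic energy above the separated molecules at B3LYP/def2-SVP//B3LYP-D3(BJ)/def2-SVP in the gas phase that comes to 24.5 kcal/mol, with a -11.9 kcal/mol reaction energy in electronic energy between the separate, relaxed molecules of the two sides at B3LYP/def2-SVP//B3LYP-D3(BJ)/def2-SVP in the gas phase. Stated as a difference, at B3LYP-D3(BJ)/def2-SVP, in electronic energy, the D3(BJ) dispersion term lowers the barrier, counted from the separated molecules, by 8.7 kcal/mol.

What does the other basis set do with the term kept? On the same geometries the result is a barrier in electronic energy above the separated molecules at B3LYP-D3(BJ)/6-31G(d)//B3LYP-D3(BJ)/def2-SVP in the gas phase that comes to 14.0 kcal/mol. As a shift, going from B3LYP-D3(BJ)/def2-SVP to B3LYP-D3(BJ)/6-31G(d)//B3LYP-D3(BJ)/def2-SVP, in electronic energy in the gas phase, lowers the barrier, counted from the separated molecules, by 1.8 kcal/mol. The reaction energy here is a -23.2 kcal/mol reaction energy in electronic energy between the separate, relaxed molecules of the two sides at B3LYP-D3(BJ)/6-31G(d)//B3LYP-D3(BJ)/def2-SVP in the gas phase.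

And the remaining level, with another functional and another basis set? The calculation finds a barrier in electronic energy above the separated molecules at ωB97X-D/6-311+G(d,p)//B3LYP-D3(BJ)/def2-SVP in the gas phase that comes to 21.0 kcal/mol, along with a -23.8 kcal/mol reaction energy in electronic energy between the separate, relaxed molecules of the two sides at ωB97X-D/6-311+G(d,p)//B3LYP-D3(BJ)/def2-SVP in the gas phase. Against the geometry's own level, going from B3LYP-D3(BJ)/def2-SVP to ωB97X-D/6-311+G(d,p)//B3LYP-D3(BJ)/def2-SVP, in electronic energy in the gas phase, raises the barrier, counted from the separated molecules, by 5.2 kcal/mol.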